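`COc1cccc(/[N:1]=[CH:6]/[CH:3]=[C:2](/C)[CH3:9])c1`

Bond to make: H9-N1. Bond to break: H9-C9. Both belong to this reaction as drawn: `COc1cccc(/[N:1]=[CH:6]/[CH:3]=[C:2](/C)[CH3:9])c1>>COc1cccc([NH:1]/[CH:6]=[CH:3]\[C:2](C)=[CH2:9])c1`. As drawn, from left to right, this step is a [1,5] sigmatropic shift of hydrogen from a methyl group, cis to the imine carbon and facing the lone pair of nitrogen, to the nitrogen of a 1-azadiene, giving a dienamine.

On the left stands an imine. N1 is double-bonded to C6 and carries a benzene ring with a methoxy group meta to N1. C6 bears one hydrogen and is joined to C3. C3 also bears one hydrogen and is double-bonded to C2. C2 carries two methyl groups, and the carbon of one of them is C9, which holds H9. Neither side has a formal charge, and both sides have the same atoms, so the step is an isomerisation.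

On the right stands the dienamine. H9 passes from C9 to N1, which now has three partners: the former H9, C6 and the ring carbon. C9 goes from three hydrogens to two and becomes a methylene end. C6-N1 drops to a single bond and C3-C6 rises to a double bond. C2-C3 drops to a single bond and C9-C2 rises to a double bond. The chain now reads N1, C6, C3, C2, C9, with N1 and C2 drawn cis across C3-C6.

By reaction energy is meant the difference between the reactant and the product, each at its lowest located minimum; the geometries come from B3LYP-D3(BJ)/def2-SVP and stay the same at both levels; electronic energies in the gas phase are used throughout. This step's reaction energy reads 0.6 kcal/mol at M06-2X/def2-TZVP and 1.7 kcal/mol at ωB97M-V/def2-TZVP: a shift of +1.1 kcal/mol. In this class, with 71 steps counted, shifts run from +0.7 kcal/mol to +1.4 kcal/mol in eight cases of ten, with a median of +1.1 kcal/mol; among those counted, this step lies inside that span. With a further step of this class in hand, add 1.1 kcal/mol to its reaction energy at M06-2X/def2-TZVP to estimate the one at ωB97M-V/def2-TZVP, allowing 0.4 kcal/mol, as far as that span reaches from the median; that margin is on the change of level alone. Worked on this step, 0.6 kcal/mol plus 1.1 kcal/mol makes 1.7 kcal/mol: the value at ωB97M-V/def2-TZVP, to the tenth.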